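Which bonds have to be made and which broken in `O=[C:5]1[CH:7]=[C:9](c2ccccc2Cl)[CH2:4]1>>O=[C:5]=[CH:7][C:9](c1ccccc1Cl)=[CH2:4]`? As drawn, from left to right, this step is an electrocyclic ring opening of a cyclobutenone to a vinylketene. Start with the break, and you can name it at once: C5-C4 breaks. What has to be made? No new bond joins two atoms that were apart; the making happens between atoms already bonded. C5-C7 rises to a double bond, C9-C4 rises to a double bond, and C7-C9 drops to a single bond. What do you have at the start? The reactant is a four-membered ring of C5, C7, C9 and C4. C5 carries the carbonyl oxygen, C7 carries one hydrogen, and C4 is a methylene carbon with two hydrogens. What sits on C9? A phenyl group with a chlorine on the ring carbon next to the point of attachment. And where do you end up? The product is an open chain, with C5 as the central carbon of the ketene, between oxygen and C7, and C4 as a methylene end on C9.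

The barriers told here are electronic energies, all at B3LYP-D3(BJ)/def2-SVP; the zero of every barrier is the reactant at its lowest located minimum; no structure was relaxed in a solvent model: each such model acts on the gas-phase geometries as they are. This step's barrier stands at 27.4 kcal/mol in the gas phase and at 28.4 kcal/mol in a conductor-like polarizable continuum model of toluene; that makes a shift of +1.0 kcal/mol. Across the 919 steps counted in this class, the shifts centre on a median of +0.8 kcal/mol, with eight of ten inside +0.3 kcal/mol to +1.1 kcal/mol; this step, itself counted, lies within that span. Turning to a further step of this class, its barrier in the gas phase plus 0.8 kcal/mol stands for the one in the conductor-like model of toluene; the margin on that is 0.5 kcal/mol, the farthest that the span runs from its median; what the margin covers is the shift's spread among the counted steps, not a model's error; more than half of the median shift is margin here (0.5 kcal/mol of 0.8 kcal/mol): the direction carries to a further step, the size much less so. Worked through for this step, 27.4 kcal/mol plus 0.8 kcal/mol equals 28.2 kcal/mol; in the conductor-like model of toluene the calculation finds 28.4 kcal/mol; the two lie 0.2 kcal/mol apart, inside the margin; without the 0.8 kcal/mol of the rule the gap is 1.0 kcal/mol.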